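`c1cc([Se:7]c2ccncc2)ccn1.C[C:2](=[O:3])[O:6][OH:4]`

Se7-O4 forms, H4-O3 forms, O4-H4 breaks and O4-O6 breaks in this step: `c1cc([Se:7]c2ccncc2)ccn1.C[C:2](=[O:3])[O:6][OH:4]>>c1cc([Se:7](c2ccncc2)=[O:4])ccn1.C[C:2]([OH:3])=[O:6]`.

As drawn, from left to right, this step is an oxidation of a selenide to the selenoxide by a peracid.

What stands on the left side? The selenide has Se7 between two pyridine rings, bound in each to the ring carbon para to the ring nitrogen. Each of these rings has six atoms, one of them nitrogen. Se7 has two carbon neighbours here and carries no oxygen.

The peracid is peracetic acid. A methyl group stands on C2, C2 is double-bonded to O3 and single-bonded to O6, O6 is joined to O4, and O4 bears H4. O4 and O6 are thus two oxygens bound to each other, and H4 stands at the end of that chain.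

What stands on the right side? In the selenoxide, O4 is double-bonded to Se7 and has no other neighbour, drawn without formal charges. Se7 now has three neighbours: two carbons and O4. The second product is acetic acid, in which C2 is double-bonded to O6 and single-bonded to O3, and O3 bears the former H4.

Which atoms change partners? O4 passes from O6 to Se7, and H4 passes from O4 to O3.

What changes between C2 and its two oxygens? As drawn, C2-O3 drops to a single bond, and O6-C2 rises to a double bond.

Only the level of the energy changes: the geometries are those of B3LYP-D3(BJ)/def2-SVP; electronic energies in the gas phase are used throughout; reaction energies are differences between the separate, relaxed molecules of the two sides.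

This step's reaction energy is -21.8 kcal/mol at B3LYP/def2-SVP and -22.9 kcal/mol at B3LYP-D3(BJ)/def2-SVP; that is a shift of -1.1 kcal/mol.

Among the 36 steps counted for this class, the median shift is -1.0 kcal/mol and eight of ten fall between -1.5 kcal/mol and -0.8 kcal/mol; this step, one of those counted, lies inside that span.

For a further step in this class, the class's rule gives its reaction energy at B3LYP-D3(BJ)/def2-SVP as the one at B3LYP/def2-SVP less 1.0 kcal/mol, with a margin of 0.5 kcal/mol (how far the span above reaches from its median); such a margin covers the move from one level to the other and says nothing of the error left at the second.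

For this step the rule yields -21.8 kcal/mol less 1.0 kcal/mol, that is -22.8 kcal/mol, where B3LYP-D3(BJ)/def2-SVP gives -22.9 kcal/mol; the difference, 0.1 kcal/mol, is inside the margin.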